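In `COC(=O)C[S@@:2]([CH2:8][CH:3]=[CH2:1])=[O:9]>>COC(=O)C[S:2][O:9][CH2:1][CH:3]=[CH2:8]`, C1-O9 has to form and C8-S2 has to break. As drawn, from left to right, this step is a [2,3]-sigmatropic rearrangement of an allylic sulfoxide or selenoxide (the Mislow-Evans type).

The drawn structures show what this asks of the three-carbon chain. In the reactant it is tied to S2 through C8, and C1 is the free alkene end; in the product it is tied to O9 through C1, and C8 is the free alkene end. As drawn, C3-C8 rises to a double bond, C1-C3 drops to a single bond and S2-O9 drops to a single bond. The methylene group that carries the ester stays on S2. At the saddle point the reacting atoms form a ring of five atoms: S2, C8, C3, C1 and O9.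

The saddle point and the minima on both sides were optimised at B3LYP-D3(BJ)/def2-SVP in the gas phase, and every other level named here is a single point on those geometries. How high is the barrier at the geometry's own level, what number does each other level give for this same saddle point, and on which side of zero does the reaction energy lie at each of them? Throughout, energies are given in electronic energy at B3LYP-D3(BJ)/def2-SVP in the gas phase and a barrier is counted from the reactant at its lowest located minimum, unless something else is named.

The calculation starts from a 14.9 kcal/mol barrier at B3LYP-D3(BJ)/def2-SVP in the gas phase, in electronic energy, above the reactant at its lowest located minimum. Two levels keep the functional of the geometry and change the basis set. One of them yields a 16.2 kcal/mol barrier at B3LYP-D3(BJ)/6-31G(d)//B3LYP-D3(BJ)/def2-SVP in the gas phase, in electronic energy, above the reactant at its lowest located minimum. The other yields a 20.9 kcal/mol barrier at B3LYP-D3(BJ)/def2-TZVP//B3LYP-D3(BJ)/def2-SVP in the gas phase, in electronic energy, above the reactant at its lowest located minimum. A different functional brings a 26.5 kcal/mol barrier at M06-2X/def2-TZVP//B3LYP-D3(BJ)/def2-SVP in the gas phase, in electronic energy, above the reactant at its lowest located minimum. A further functional, taken with two basis sets, brings a 21.1 kcal/mol barrier at ωB97X-D/def2-SVP//B3LYP-D3(BJ)/def2-SVP in the gas phase, in electronic energy, above the reactant at its lowest located minimum. With its second basis set the step costs a 27.8 kcal/mol barrier at ωB97X-D/def2-TZVP//B3LYP-D3(BJ)/def2-SVP in the gas phase, in electronic energy, above the reactant at its lowest located minimum.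

Now the product. The geometry's own level places the step at a reaction energy of -8.1 kcal/mol at B3LYP-D3(BJ)/def2-SVP in the gas phase, in electronic energy, between the reactant and the product, each at its lowest located minimum. With the same functional and the other two basis sets, the step comes to a reaction energy of -5.8 kcal/mol at B3LYP-D3(BJ)/6-31G(d)//B3LYP-D3(BJ)/def2-SVP in the gas phase, in electronic energy, between the reactant and the product, each at its lowest located minimum and a reaction energy of 3.9 kcal/mol at B3LYP-D3(BJ)/def2-TZVP//B3LYP-D3(BJ)/def2-SVP in the gas phase, in electronic energy, between the reactant and the product, each at its lowest located minimum. The next single point gives a reaction energy of -0.2 kcal/mol at M06-2X/def2-TZVP//B3LYP-D3(BJ)/def2-SVP in the gas phase, in electronic energy, between the reactant and the product, each at its lowest located minimum. The last two give a reaction energy of -9.5 kcal/mol at ωB97X-D/def2-SVP//B3LYP-D3(BJ)/def2-SVP in the gas phase, in electronic energy, between the reactant and the product, each at its lowest located minimum and a reaction energy of 3.1 kcal/mol at ωB97X-D/def2-TZVP//B3LYP-D3(BJ)/def2-SVP in the gas phase, in electronic energy, between the reactant and the product, each at its lowest located minimum.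

How far does each single point stand from the geometry's own barrier? Taking the levels in the same order, from B3LYP-D3(BJ)/def2-SVP to B3LYP-D3(BJ)/6-31G(d)//B3LYP-D3(BJ)/def2-SVP the barrier, counted from the reactant at its lowest located minimum, rises by 1.3 kcal/mol; both barriers are in electronic energy in the gas phase. Next, from B3LYP-D3(BJ)/def2-SVP to B3LYP-D3(BJ)/def2-TZVP//B3LYP-D3(BJ)/def2-SVP the barrier, counted from the reactant at its lowest located minimum, rises by 6.0 kcal/mol; both barriers are in electronic energy in the gas phase. For the second functional, from B3LYP-D3(BJ)/def2-SVP to M06-2X/def2-TZVP//B3LYP-D3(BJ)/def2-SVP the barrier, counted from the reactant at its lowest located minimum, rises by 11.6 kcal/mol; both barriers are in electronic energy in the gas phase. For the third, with the basis set of the geometry, from B3LYP-D3(BJ)/def2-SVP to ωB97X-D/def2-SVP//B3LYP-D3(BJ)/def2-SVP the barrier, counted from the reactant at its lowest located minimum, rises by 6.2 kcal/mol; both barriers are in electronic energy in the gas phase. Finally, from B3LYP-D3(BJ)/def2-SVP to ωB97X-D/def2-TZVP//B3LYP-D3(BJ)/def2-SVP the barrier, counted from the reactant at its lowest located minimum, rises by 12.9 kcal/mol; both barriers are in electronic energy in the gas phase.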